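The ring in `C[Si](C)(C)C[C:1]1=[CH:6][CH2:9]O[CH2:3]1` has five atoms: C1, C6, C9, the oxygen and C3. C1 carries the one substituent on the ring, a trimethylsilylmethyl group, attached through its methylene carbon, so the silicon stands one carbon away from C1 and bears three methyl groups. C3 and C9 are ring methylene carbons, each bonded to the ring oxygen and each with two hydrogens. C3 is also bonded to C1, and C9 to C6. C6 bears one hydrogen and is joined to C1 by the ring's one double bond. The molecule is a dihydrofuran. The reaction as drawn is `C[Si](C)(C)C[C:1]1=[CH:6][CH2:9]O[CH2:3]1>>C[Si](C)(C)C[c:1]1[cH:6][cH:9]o[cH:3]1.[H][H]`. The step drawn here, read from left to right, is a loss of dihydrogen from a five-membered ring (a 1,4-elimination across the ring).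

Two hydrogens leave the ring, H3 from C3 and H9 from C9, and each of these carbons keeps its other hydrogen. The two carbons lie on either side of the ring oxygen, and the other way round the ring the path between them runs through C1 and C6. Two bonds break, C3-H3 and H9-C9, and one forms, H9-H3, between the two departing hydrogens. Within the ring, C1-C3 rises to a double bond, C9-C6 rises to a double bond, and C6-C1 drops to a single bond. The two carbon-oxygen bonds of the ring, the hydrogen on C6 and the silicon-bearing side chain are drawn the same on both sides of the arrow. The product `C[Si](C)(C)C[c:1]1[cH:6][cH:9]o[cH:3]1` is a furan, with one hydrogen each on C3 and C9, and beside it stands `[H][H]` as a separate molecule.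

Both barriers are electronic energies in the gas phase, counted from the reactant at its lowest located minimum, on geometries from B3LYP-D3(BJ)/def2-SVP. From B3LYP-D3(BJ)/def2-SVP to ωB97M-V/def2-TZVP this step's barrier goes from 50.3 kcal/mol to 53.4 kcal/mol: by +3.1 kcal/mol. Eight of ten of the 149 steps of its class computed alike show a move between +2.2 kcal/mol and +3.6 kcal/mol, with a median of +2.8 kcal/mol: this step lies inside that span. In eight of ten or more of these steps the class's median, added to the barrier at B3LYP-D3(BJ)/def2-SVP, gave the barrier at ωB97M-V/def2-TZVP to within 0.8 kcal/mol: on a next step of the class computed alike allow for that much. For this step too the sum came within the allowance: 53.1 kcal/mol, 0.3 kcal/mol from its barrier at ωB97M-V/def2-TZVP.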